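`CC/[CH:2]=[CH:8]/[CH:1]=[O:6].CO/[CH:7]=[CH:3]/C`

What happens to this ring closure when the ethyl group on C2 is replaced by a chlorine atom?

Begin with the groups as drawn. The ethyl member is `CC/[CH:2]=[CH:8]/[CH:1]=[O:6].CO/[CH:7]=[CH:3]/C>>CC[C@@H:2]1[CH:8]=[CH:1][O:6][C@H:7](OC)[C@H:3]1C`. Its aldehyde chain runs through C2, C8, C1 and O6, and the ethyl group sits on C2. In the ether partner, C7 carries the methoxy group and C3 carries the methyl group. The chloro member has the same ether, and its aldehyde partner is `[O:6]=[CH:1]/[CH:8]=[CH:2]/Cl`, with chlorine on C2 in place of the ethyl group. Two bonds form, C2-C3 and O6-C7. The one change sits directly on C2, an atom of a new bond. The reacting atoms form a ring of six atoms at the transition state, with the methyl group exo and the methoxy group endo in both members. Endo and exo go by the alkene's methyl group here, and not by its ether group.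

Now to what one might look for from these structures alone. The forecaster pictured the aldehyde chain as the electron-poor partner and the ether as the electron-rich one. It expected chlorine on C2 to withdraw electron density and to lower the accepting orbital of that chain. It thought the ethyl group would donate weakly and would raise that orbital. The forecaster expected the ethyl group to take up more room than chlorine at the forming C2-C3 bond. The forecaster concluded that the chloro member would have the lower barrier and guessed a size for the gap.

Unless the sentence names something else, read every energy as electronic energy at ωB97M-V/def2-TZVP on geometries from B3LYP-D3(BJ)/def2-SVP in the gas phase and every barrier as measured from the separated molecules. The blind forecast that the chloro member would have the lower barrier holds: the barrier in electronic energy above the separated molecules at ωB97M-V/def2-TZVP//B3LYP-D3(BJ)/def2-SVP in the gas phase for the chloro member, 16.6 kcal/mol, is lower than that for the ethyl member, 19.1 kcal/mol. In the calculation, the barrier in electronic energy above the separated molecules at ωB97M-V/def2-TZVP//B3LYP-D3(BJ)/def2-SVP in the gas phase of the ethyl member lies 2.5 kcal/mol above that of the chloro member. On the size of that gap, the blind forecast of 2.5 kcal/mol for the gap by which the chloro member would lie below the other, both barriers taken in electronic energy above the separated molecules at ωB97M-V/def2-TZVP//B3LYP-D3(BJ)/def2-SVP in the gas phase, came out exactly right, which counts as a hit.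

Next, look at each transition state in turn. Charges are IAO charges and bond orders are Wiberg bond orders in the IAO basis, at B3LYP-D3(BJ)/def2-SVP. The group sits on C2, so the bond to ask about is C2-C3, set beside O6-C7. At the transition state of the ethyl member, C2-C3 is further along than O6-C7, and at the transition state of the chloro member, O6-C7 is less advanced than C2-C3. As for the position along the path, the transition state is early in both members. Several other measures can be set side by side as well, and the two members are about the same in the mean share of their change in bond order that the two forming bonds have made, the charge on C2, the charge on O6, the charge on C3, the charge on C7 and the synchronicity, all at the transition state.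

The ring then closes to `CC[C@@H:2]1[CH:8]=[CH:1][O:6][C@H:7](OC)[C@H:3]1C` in the ethyl member and to `CO[C@H:7]1[O:6][CH:1]=[CH:8][C@@H:2](Cl)[C@@H:3]1C` in the chloro member. In each ring C8-C1 rises to a double bond, while C2-C8, C1-O6 and C3-C7 each drops to a single bond. As for where the step ends, the reaction energy in electronic energy between the separate, relaxed molecules of the two sides at ωB97M-V/def2-TZVP//B3LYP-D3(BJ)/def2-SVP in the gas phase for the chloro member, -35.9 kcal/mol, is lower than that for the ethyl member, -31.5 kcal/mol.

One more comparison remains, on the level used for the geometries. The barrier in electronic energy above the separated molecules at B3LYP-D3(BJ)/def2-SVP in the gas phase for the ethyl member, 13.9 kcal/mol, is higher than that for the chloro member, 10.4 kcal/mol.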